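The forecaster could see two drawn molecules, the bonds that change, and the question; it could see no energy, no optimised geometry and no bond order. To fix the names, partner A is `[CH4:9]`, which bears H9 and C9, and partner B is `C[CH:6]1OC(N)[C:7]1=O`, which bears C6 and C7. In partner B a four-membered ring holds an ether oxygen, a carbon that bears an amino group, the carbonyl carbon C7 and the methyl-bearing carbon C6. The drawn reaction `C[CH:6]1OC(N)[C:7]1=O.[CH4:9]>>C[CH2:6]OC(N)[C:7](=O)[CH3:9]` asks for an exchange among four atoms. C9-H9 breaks and C6-C7 breaks. C6-H9 forms and C9-C7 forms. The ring of partner B opens, and the product `CCOC(N)C(C)=O` is an open-chain ether that carries a methyl ketone. At the saddle point the reacting atoms form a ring of four atoms.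

From these structures the forecaster reasoned that two single bonds would have to be exchanged for two others without help from any lone pair or double bond. It thought that such an exchange among four atoms should be very costly, since the orbitals involved would be poorly placed for a cyclic array of that size. The forecaster argued that opening the small ring would release energy and should take something off the cost. It reasoned that the carbonyl group next to the breaking ring bond would weaken that bond. The forecaster thought that the ether oxygen and the methyl group on C6 could steady that carbon as the hydrogen arrives. Against this, it reasoned that the carbon-hydrogen bond of the small partner would be strong and unpolarised, with no substituent to assist. Weighing these points, the forecaster expected a very high barrier. For the geometry it expected the ring bond to be clearly stretched and the new bond from C6 to the hydrogen to be partly made. Bond breaking and bond making were expected to be about equally advanced, so the transition state was guessed to be central.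

The geometry comes before the energies. In partner B the ring bond starts from C6-C7 at 1.53 Å at the reactant end of the path, and the optimised saddle point has C6-C7 at 1.91 Å at the transition state. On this ring bond, the forecast of 2.15 Å for C6-C7 is 0.24 Å longer than the calculated value. The hydrogen in transit sits between two carbons: the computed structure shows C9-H9 at 1.43 Å and C6-H9 at 1.57 Å. The forecast of 1.45 Å for C6-H9 is 0.12 Å shorter than the calculated value and counts as a hit. The remaining contact of the four-atom ring appears as C9-C7 at 1.93 Å, against C9-C7 at 1.51 Å at the product end of the path.

How far has each bond come at that point? A convention is needed here: bond orders are Wiberg bond orders in the IAO basis and charges are IAO charges, at B3LYP-D3(BJ)/def2-SVP. For the two bonds to the hydrogen, C9-H9 has made 72% of its change in bond order at the transition state, whereas C6-H9 has made 21% of its change in bond order. For the two carbon-carbon bonds, C6-C7 has made 53% of its change in bond order, and C9-C7 has made 45% of its change in bond order. By these four bond orders, bond breaking runs ahead of bond making, whereas the forecaster had expected the two to be about equally advanced. Over the whole set, the four forming and breaking bonds have made 48% of their change in bond order on average. The same analysis assigns a synchronicity of 0.79 at the transition state, and the path runs in one stage. As to the position of the saddle point along the path, the blind forecast that the transition state would be central holds: this is a central transition state.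

The energies remain, and their convention is stated once: what follows is electronic energy at ωB97M-V/def2-TZVP on geometries from B3LYP-D3(BJ)/def2-SVP in the gas phase wherever nothing else is named, with each barrier counted from the complex of the two partners. Between the two ends of the path the calculation gives a reaction energy in electronic energy between the minima at the two ends of the path at ωB97M-V/def2-TZVP//B3LYP-D3(BJ)/def2-SVP in the gas phase that comes to -14.5 kcal/mol. The height of the saddle point itself was evaluated with three functionals on one set of geometries: keeping the structures of the saddle point and of the minima on both sides as B3LYP-D3(BJ)/def2-SVP gave them, the barrier in electronic energy above the complex of the two partners in the gas phase is 77.4 kcal/mol at B3LYP-D3(BJ)/def2-SVP, 78.9 kcal/mol at M06-2X/def2-TZVP and 81.0 kcal/mol at ωB97M-V/def2-TZVP. Regarding that height, the blind forecast of 92.0 kcal/mol for the barrier in electronic energy above the complex of the two partners at ωB97M-V/def2-TZVP//B3LYP-D3(BJ)/def2-SVP in the gas phase lies 11.0 kcal/mol over the calculated value.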